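In `N[C:2](=[O:1])[CH:5](O)[NH2:8]>>N[C:2]1([NH2:8])[O:1][CH:5]1O`, two bonds have to be made and one broken: C2-N8 forms, C5-O1 forms and C5-N8 breaks. C2-O1 drops to a single bond. Read from the drawn structures, the amino group that starts on C5 ends on C2, which then carries two amino groups and O1. C5 keeps its hydroxyl group and exchanges N8 for O1 as a bonding partner. The carbon-carbon bond stays, and O1 now bridges the two carbons, so the product holds a three-membered ring. No atom bears a formal charge on either side. At the saddle point the reacting atoms form a ring of four atoms. That saddle point and the minima on both sides were optimised at B3LYP-D3(BJ)/def2-SVP in the gas phase, and every other level here is a single point on those geometries. How high is the barrier to this exchange of partners? How far does the number differ from level to level, and what separates the two ends of the path?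

What follows is electronic energy at B3LYP-D3(BJ)/def2-SVP in the gas phase wherever nothing else is named, with each barrier counted from the minimum at the reactant end of the path. For the level of the optimisation, the calculation finds a barrier in electronic energy above the minimum at the reactant end of the path at B3LYP-D3(BJ)/def2-SVP in the gas phase that comes to 78.7 kcal/mol. The first single point yields a barrier in electronic energy above the minimum at the reactant end of the path at B3LYP/def2-SVP//B3LYP-D3(BJ)/def2-SVP in the gas phase that comes to 78.7 kcal/mol. The second gives a barrier in electronic energy above the minimum at the reactant end of the path at M06-2X/def2-TZVP//B3LYP-D3(BJ)/def2-SVP in the gas phase that comes to 79.0 kcal/mol. The third brings a barrier in electronic energy above the minimum at the reactant end of the path at ωB97M-V/def2-TZVP//B3LYP-D3(BJ)/def2-SVP in the gas phase that comes to 77.1 kcal/mol.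

Now the two ends of the path, taken through the levels in the same order. The optimisation's own level comes with a reaction energy in electronic energy between the minima at the two ends of the path at B3LYP-D3(BJ)/def2-SVP in the gas phase that comes to 32.8 kcal/mol. Next comes a reaction energy in electronic energy between the minima at the two ends of the path at B3LYP/def2-SVP//B3LYP-D3(BJ)/def2-SVP in the gas phase that comes to 32.3 kcal/mol. The second single point yields a reaction energy in electronic energy between the minima at the two ends of the path at M06-2X/def2-TZVP//B3LYP-D3(BJ)/def2-SVP in the gas phase that comes to 29.0 kcal/mol. The third gives a reaction energy in electronic energy between the minima at the two ends of the path at ωB97M-V/def2-TZVP//B3LYP-D3(BJ)/def2-SVP in the gas phase that comes to 30.0 kcal/mol.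

Each single point can now be set against the level at which the geometries were found. For the first of them, going from B3LYP-D3(BJ)/def2-SVP to B3LYP/def2-SVP//B3LYP-D3(BJ)/def2-SVP, in electronic energy in the gas phase, moves the barrier, counted from the minimum at the reactant end of the path, by 0.0 kcal/mol, which counts as about the same. For the second, going from B3LYP-D3(BJ)/def2-SVP to M06-2X/def2-TZVP//B3LYP-D3(BJ)/def2-SVP, in electronic energy in the gas phase, moves the barrier, counted from the minimum at the reactant end of the path, by 0.3 kcal/mol, which counts as about the same. For the third, going from B3LYP-D3(BJ)/def2-SVP to ωB97M-V/def2-TZVP//B3LYP-D3(BJ)/def2-SVP, in electronic energy in the gas phase, lowers the barrier, counted from the minimum at the reactant end of the path, by 1.6 kcal/mol.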